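Look at the two molecules with nothing but the drawings to go on. On seeing them, the forecaster reasoned that a three-atom unit with a carbon end and an oxygen end would add across a triple bond in one go. Before we follow that reasoning, let us fix the names: partner A is `[CH2:6]=[N+:2]([O-:7])C(C)(C)C`, which bears N2, C6 and O7, and partner B is `[CH:8]#[C:1]Cl`, which bears C1 and C8. The whole change, with labels, is `CC(C)(C)[N+:2](=[CH2:6])[O-:7].Cl[C:1]#[CH:8]>>CC(C)(C)[N:2]1[CH2:6][C:1](Cl)=[CH:8][O:7]1`.

What can you read off the drawing yourself? C6-C1 forms and O7-C8 forms. C1 carries the chlorine, and C8 carries only a hydrogen. The tert-butyl group stays on N2. The product `CC(C)(C)N1CC(Cl)=CO1` holds a ring of five atoms.

Now the forecast. The forecaster argued that the carbon-carbon bond should be the stronger of the two new bonds, and it expected that bond to be the shorter one at the saddle point. The oxygen-carbon contact, it thought, would still be stretched further. For the height of the barrier, the forecaster reasoned that a triple bond would have to bend out of its stiff linear shape. It judged the chlorine to be only a weak help, so that the barrier should come out neither small nor large. On the position of the saddle point, the forecaster assumed that trading pi bonds for two sigma bonds would release a good deal of energy. From that it concluded that the saddle point should come early, with both new bonds still stretched beyond their final lengths.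

That is all the forecaster had. What does the calculation say about the geometry? The reacting atoms form a ring of five atoms at the saddle point. The optimised structure has C6-C1 at 2.17 Å at the transition state. On this carbon-carbon distance, the forecast of 2.20 Å for C6-C1 is 0.03 Å longer than the calculated value and counts as a hit. For scale, the same pair of atoms ends with C6-C1 at 1.50 Å at the product end of the path.

And the other contact? At the saddle point you find O7-C8 at 2.17 Å at the transition state. The forecast of 2.40 Å for O7-C8 is 0.23 Å longer than the calculated value. In the finished ring the calculation has O7-C8 at 1.35 Å at the product end of the path.

Lengths are one way to look at a bond; bond orders are another. A word on definitions: bond orders are Wiberg bond orders in the IAO basis and charges are IAO charges, at B3LYP-D3(BJ)/def2-SVP. Side by side, the bond order of C6-C1 at the transition state, 0.34, and that of O7-C8, 0.30, are about the same. The old bonds can be asked too: the triple bond shows a bond order of 2.47 for C1-C8 at the transition state, and the nitrogen-carbon link shows a bond order of 1.41 for C6-N2. Does charge pass between the two molecules? It does: partner A has given up 0.09 e of charge at the transition state, and partner B has taken up 0.09 e of charge at the transition state.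

How far along is the whole event at that point? Counted in bond order, the two forming bonds have made 30% of their change in bond order on average at the transition state. The calculation also reports a synchronicity of 0.87 at the transition state, and the path has a single stage. Where the saddle point lies on the path: the blind forecast that the transition state would be early holds: the transition state is early.

Now you need energies, and with them a convention: what follows is electronic energy at ωB97M-V/def2-TZVP on geometries from B3LYP-D3(BJ)/def2-SVP in the gas phase wherever nothing else is named, with each barrier counted from the separated molecules. Take the far end of the path to begin with. The ring closure comes with a reaction energy of -54.1 kcal/mol in electronic energy between the separate, relaxed molecules of the two sides at ωB97M-V/def2-TZVP//B3LYP-D3(BJ)/def2-SVP in the gas phase.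

How high is the climb? That depends on which functional you ask. One of them returns a barrier of 12.0 kcal/mol in electronic energy above the separated molecules at M06-2X/6-311+G(d,p)//B3LYP-D3(BJ)/def2-SVP in the gas phase. Another returns a barrier of 15.0 kcal/mol in electronic energy above the separated molecules at ωB97X-D/def2-TZVP//B3LYP-D3(BJ)/def2-SVP in the gas phase. The value we keep as our reference is a barrier of 13.1 kcal/mol in electronic energy above the separated molecules at ωB97M-V/def2-TZVP//B3LYP-D3(BJ)/def2-SVP in the gas phase. Set against that number, the blind forecast of 15.0 kcal/mol for the barrier in electronic energy above the separated molecules at ωB97M-V/def2-TZVP//B3LYP-D3(BJ)/def2-SVP in the gas phase lies 1.9 kcal/mol over the calculated value and counts as a hit.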